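Start with what you can read off the drawing, `[CH:6]#[N+:9][CH2-:2].COC[C:1]#[CH:3]>>COC[C:1]1=[CH:3][CH:6]=[N:9][CH2:2]1`. Which groups sit on the reacting atoms? The alkyne carbon C1 carries the methoxymethyl group, a methylene with a methoxy oxygen on it, and its neighbour C3 carries one hydrogen. In the other partner N9 stands between C6 and C2, with a formal plus on N9 and a formal minus on C2. Two bonds form, C6-C3 and C2-C1. The ring of the product has five atoms.

Now make the one change. Put in the alkyne `[CH:3]#[C:1]C(C)(C)C` and you get `CC(C)(C)[C:1]1=[CH:3][CH:6]=[N:9][CH2:2]1`. A quaternary carbon with three methyl groups now stands directly on C1. The varied group therefore sits on an atom that takes a new bond.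

What could a forecaster make of this from the structures alone? The forecaster reasoned that the filled orbital of the ylide would act on the empty orbital of the alkyne. The methoxymethyl group should pull that empty orbital down a little through its oxygen, and the tert-butyl group should push it up. The forecaster judged the tert-butyl group to be more demanding at C1 than a flexible chain. Both effects should point the same way, and the methoxymethyl member should have the lower barrier. The forecaster guessed a figure for the gap as well.

Energies are given in electronic energy at ωB97M-V/def2-TZVP//B3LYP-D3(BJ)/def2-SVP in the gas phase and a barrier is counted from the separated molecules, unless something else is named. The blind forecast that the methoxymethyl member would have the lower barrier holds: the barrier in electronic energy above the separated molecules at ωB97M-V/def2-TZVP//B3LYP-D3(BJ)/def2-SVP in the gas phase for the methoxymethyl member, 7.8 kcal/mol, is lower than that for the tert-butyl member, 11.4 kcal/mol. Now the size of the gap: the blind forecast of 2.0 kcal/mol for the gap by which the methoxymethyl member would lie below the other, both barriers taken in electronic energy above the separated molecules at ωB97M-V/def2-TZVP//B3LYP-D3(BJ)/def2-SVP in the gas phase, came out 1.6 kcal/mol too small, which counts as a hit. Read from member to member, the barrier in electronic energy above the separated molecules at ωB97M-V/def2-TZVP//B3LYP-D3(BJ)/def2-SVP in the gas phase of the tert-butyl member lies 3.6 kcal/mol above that of the methoxymethyl member.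

Go on to the transition states. Which bond do you ask about next? Take C2-C1, the bond that closes on the carbon with the group. In the calculation, C2-C1 at the transition state of the methoxymethyl member, 2.51 Å, is shorter than that bond at the transition state of the tert-butyl member, 2.57 Å. And C6-C3, at the carbon with the hydrogen? Hold the two bonds of each member against each other: C6-C3 at the transition state of the methoxymethyl member, 2.41 Å, is shorter than C2-C1, 2.51 Å, and C2-C1 at the transition state of the tert-butyl member, 2.57 Å, is longer than C6-C3, 2.39 Å.

How far has each bond come? The bond orders are of Wiberg's kind, in the IAO basis and the charges are IAO charges, at B3LYP-D3(BJ)/def2-SVP. At the transition state of the methoxymethyl member, C6-C3 and C2-C1 are about equally far along, and at the transition state of the tert-butyl member, C6-C3 and C2-C1 are about equally far along. The transition state is early in both members. The two members are about the same in the C6-C3 distance, the charge on C6, the charge on C2, the charge on C3 and the charge on C1, all at the transition state.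

Where does each step end? The calculation has the reaction energy in electronic energy between the separate, relaxed molecules of the two sides at ωB97M-V/def2-TZVP//B3LYP-D3(BJ)/def2-SVP in the gas phase for the tert-butyl member, -94.8 kcal/mol, is higher than that for the methoxymethyl member, -96.6 kcal/mol. Taken at the level of the geometries, the barrier in electronic energy above the separated molecules at B3LYP-D3(BJ)/def2-SVP in the gas phase for the methoxymethyl member, 5.4 kcal/mol, is lower than that for the tert-butyl member, 8.9 kcal/mol.

Does the C2-C1 distance go along with the barrier here?

In this pair the lower barrier in electronic energy above the separated molecules at ωB97M-V/def2-TZVP//B3LYP-D3(BJ)/def2-SVP in the gas phase goes with the shorter C2-C1 distance at the transition state.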